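The two molecules are `[CH2:8]=[C:5](C)C` and `[CH3:9][CH2:6]C=O`. In the alkene, C5 carries two methyl groups and is joined by a double bond to the methylene end C8. In the aldehyde, C6 sits next to the carbonyl group and bears H6, while its neighbour C9 is the terminal methyl carbon and bears H9. The products are `C=CC=O` and `CC(C)C`.

Which bonds must change? H6-C6 breaks and C5-H6 forms. H9-C9 breaks and C8-H9 forms. C6-C9 rises to a double bond, and C5-C8 drops to a single bond. The reacting atoms C6, H6, C5, C8, H9 and C9 form a ring of six atoms at the transition state.

What would one expect from the structures alone? The forecaster reasoned that a closed ring of reacting atoms needs no ionic or radical intermediate, so the path should cross a single saddle in one stage. It reasoned that the overall energy balance should be close to zero, so the transition state should sit near the middle of the path. The forecaster thought that the barrier should be high, since two strong bonds to hydrogen would have to stretch while both alkene carbons pyramidalise. The forecaster argued that the carbonyl group next to C6 should ease the cost somewhat. It also expected the bond weakened by that carbonyl group, H6-C6, to change before the ordinary methyl bond H9-C9.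

Two conventions are needed to follow the path. On energies, barriers are counted from the complex of the two partners; unless something else is named they are given in electronic energy, in the gas phase, at B3LYP-D3(BJ)/def2-SVP. On the bonds, by bond order is meant the Wiberg bond order in the IAO basis, by charge the IAO charge.

How many stages does the path have? The blind forecast that the path would run in one stage holds: the path runs in one stage.

Where does the top of the path lie? In the calculation, the transition state comes at 46% of the stretch of the path in which the bonds change. As to its position, the blind forecast that the transition state would be central holds: judged by how far the bond changes have come, the transition state is central.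

Where do the two hydrogens stand close to that top? The thing to look at is each hydrogen between its old carbon and its new one: 51% into the stretch of the path in which the bonds change, the electronic energy at B3LYP-D3(BJ)/def2-SVP in the gas phase stands at 41.9 kcal/mol above the complex of the two partners; C5-H6 is 1.20 Å long (bond order 0.67), C8-H9 is 1.37 Å long (0.51), H6-C6 is 1.59 Å long (0.24), H9-C9 is 1.37 Å long (0.44).

Which of the transfers has come further at the saddle itself? On the side of the new bonds, at the transition state, C8-H9 is less advanced than C5-H6. For the bonds of the aldehyde, at the transition state, H9-C9 is less advanced than H6-C6.

Does that fix a sequence along the whole path? For the aldehyde's own bonds, H6-C6 is half changed at 41% of the stretch of the path in which the bonds change, and H9-C9 is half changed at 50% of that stretch. Concerning the sequence, the blind forecast that H6-C6 would change before H9-C9 along the path has the numbers leaning in its favour: they put H6-C6 ahead, though not by enough on every measure for a firm call.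

What is left at the product end? Look now at the two new bonds of the alkane and at the distances back to C6 and C9: 98% into the stretch of the path in which the bonds change, the electronic energy at B3LYP-D3(BJ)/def2-SVP in the gas phase stands at 18.5 kcal/mol above the complex of the two partners; C5-H6 is 1.09 Å long (bond order 0.88), C8-H9 is 1.10 Å long (0.92), H6-C6 is 1.87 Å long (0.05), H9-C9 is 1.97 Å long (0.05).

How high is the climb? The optimised saddle point stands for a barrier of 43.5 kcal/mol in electronic energy above the complex of the two partners at B3LYP-D3(BJ)/def2-SVP in the gas phase. A second treatment of the same geometries yields a barrier of 52.4 kcal/mol in electronic energy above the complex of the two partners at ωB97M-V/def2-TZVP//B3LYP-D3(BJ)/def2-SVP in the gas phase. For the height, the blind forecast of 49.0 kcal/mol for the barrier in electronic energy above the complex of the two partners at B3LYP-D3(BJ)/def2-SVP in the gas phase lies 5.5 kcal/mol over the calculated value.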